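Question: what barrier does the addition `C1COC([C:6]#[N+:8][S-:5])O1.[CH2:7]=[O:1]>>C1COC([C:6]2=[N:8][S:5][O:1][CH2:7]2)O1` have at each of several levels of theory, and how far do those barriers differ from the one at the level of the geometry?

Two new bonds have to be made, C6-C7 and S5-O1, and the drawing shows no bond broken outright. C7-O1 drops to a single bond. C6-N8 is a triple bond on the left and a double bond on the right. In the reactant N8 carries a formal plus charge and S5 a formal minus charge; the product carries neither. C6, N8, S5, O1 and C7 end up in a new five-membered ring, and the other ring, which holds two oxygen atoms and is bonded to C6, is drawn alike on both sides. The step drawn here, read from left to right, is a 1,3-dipolar cycloaddition of a nitrile sulfide to a carbonyl group. This way round is one of two ways in which these two partners could add; calculation alone does not settle which way such partners take in an experiment.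

The saddle point and the minima on both sides were optimised at B3LYP-D3(BJ)/def2-SVP, and every other level named below is a single point on those geometries. How high is the barrier at the level of the geometry? What does each single point give for this same saddle point? Unless something else is named, barriers are counted from the separated molecules and given in electronic energy, in the gas phase, at B3LYP-D3(BJ)/def2-SVP. The step has an 8.2 kcal/mol barrier above the separated molecules, in electronic energy at B3LYP-D3(BJ)/def2-SVP in the gas phase. The first single point gives a 6.9 kcal/mol barrier above the separated molecules, in electronic energy at PBE0-D3(BJ)/def2-SVP//B3LYP-D3(BJ)/def2-SVP in the gas phase. The second yields a 12.2 kcal/mol barrier above the separated molecules, in electronic energy at ωB97X-D/def2-SVP//B3LYP-D3(BJ)/def2-SVP in the gas phase. The third comes to a 14.1 kcal/mol barrier above the separated molecules, in electronic energy at ωB97X-D/def2-TZVP//B3LYP-D3(BJ)/def2-SVP in the gas phase. The fourth stands at a 14.5 kcal/mol barrier above the separated molecules, in electronic energy at M06-2X/def2-TZVP//B3LYP-D3(BJ)/def2-SVP in the gas phase.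

What energy separates the two sides of the step? The level of the geometry has a reaction energy of -22.7 kcal/mol between the separate, relaxed molecules of the two sides, in electronic energy at B3LYP-D3(BJ)/def2-SVP in the gas phase. The first single point gives a reaction energy of -29.9 kcal/mol between the separate, relaxed molecules of the two sides, in electronic energy at PBE0-D3(BJ)/def2-SVP//B3LYP-D3(BJ)/def2-SVP in the gas phase. The second yields a reaction energy of -26.9 kcal/mol between the separate, relaxed molecules of the two sides, in electronic energy at ωB97X-D/def2-SVP//B3LYP-D3(BJ)/def2-SVP in the gas phase. The third comes to a reaction energy of -29.0 kcal/mol between the separate, relaxed molecules of the two sides, in electronic energy at ωB97X-D/def2-TZVP//B3LYP-D3(BJ)/def2-SVP in the gas phase. The fourth stands at a reaction energy of -29.7 kcal/mol between the separate, relaxed molecules of the two sides, in electronic energy at M06-2X/def2-TZVP//B3LYP-D3(BJ)/def2-SVP in the gas phase.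

Back to the barrier: how far does each single point lie from the level of the geometry? Taking them in the same order, from B3LYP-D3(BJ)/def2-SVP to PBE0-D3(BJ)/def2-SVP//B3LYP-D3(BJ)/def2-SVP the barrier, counted from the separated molecules, falls by 1.3 kcal/mol; both barriers are in electronic energy in the gas phase. For the second single point, from B3LYP-D3(BJ)/def2-SVP to ωB97X-D/def2-SVP//B3LYP-D3(BJ)/def2-SVP the barrier, counted from the separated molecules, rises by 4.0 kcal/mol; both barriers are in electronic energy in the gas phase. For the third, from B3LYP-D3(BJ)/def2-SVP to ωB97X-D/def2-TZVP//B3LYP-D3(BJ)/def2-SVP the barrier, counted from the separated molecules, rises by 5.9 kcal/mol; both barriers are in electronic energy in the gas phase. For the fourth, from B3LYP-D3(BJ)/def2-SVP to M06-2X/def2-TZVP//B3LYP-D3(BJ)/def2-SVP the barrier, counted from the separated molecules, rises by 6.3 kcal/mol; both barriers are in electronic energy in the gas phase.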